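A: Start with `O=C1C[C@@H:1]2[C@H]1[NH:7]2`. C1 is a ring-fusion carbon shared by a three-membered ring and a four-membered ring. It carries H1, and its neighbours are N7, the methylene of the four-membered ring and the other ring-fusion carbon. N7 already bears one hydrogen of its own. The carbonyl carbon stands one atom beyond the methylene.

B: And the product?

A: `O=C1C[C-:1]2[C@H]1[NH2+:7]2`. H1 moves from carbon to the neighbouring nitrogen. C1-H1 breaks and N7-H1 forms. As drawn, C1 ends with a negative formal charge and N7 with a positive one. The reacting atoms C1, N7 and H1 make a ring of three atoms at the transition state.

B: What would one expect from the drawing alone?

A: The forecaster reasoned that separating charge on adjacent atoms with no medium around them should cost a great deal. It thought that the carbonyl group would sit too remote from C1 to take up the new lone pair. It reasoned that the nitrogen would be a weak base, so that protonating it should repay only a small part of the cost. The forecaster argued that a hydrogen bridging two atoms already bonded to each other would need a very acute angle and would have poor overlap. On height it therefore expected a very large barrier.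

B: And the course of the shift?

A: The forecaster pictured one bond lengthening as the other shortened, and it expected no intermediate on the way. It reasoned that a product lying high above the reactant should put the transition state close to the product side.

B: Then follow the path. Conventions before numbers, please.

A: For the energies, barriers are counted from the minimum at the reactant end of the path; unless something else is named they are given in electronic energy, in the gas phase, at B3LYP-D3(BJ)/def2-SVP. For the bonds, by bond order is meant the Wiberg bond order in the IAO basis.

B: Where does H1 stand near the reactant end of the stretch?

A: The calculation gives a point there: at 8% of the stretch of the path in which the bonds change the electronic energy at B3LYP-D3(BJ)/def2-SVP in the gas phase is 48.0 kcal/mol above the minimum at the reactant end of the path, with N7-H1 at 1.61 Å (bond order 0.08), C1-H1 at 1.12 Å (0.85).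

B: Now look at H1 between its two partners, around the top of the profile. Where is the top?

A: According to the calculation, the transition state comes at 48% of the stretch of the path in which the bonds change. Just beyond it, at 52% of the stretch of the path in which the bonds change the electronic energy at B3LYP-D3(BJ)/def2-SVP in the gas phase is 66.5 kcal/mol above the minimum at the reactant end of the path, with N7-H1 at 1.15 Å (bond order 0.56), C1-H1 at 1.42 Å (0.34).

B: How high is the top itself?

A: The calculation gives a barrier of 66.7 kcal/mol in electronic energy above the minimum at the reactant end of the path at B3LYP-D3(BJ)/def2-SVP in the gas phase. On the same geometries a second treatment gives a barrier of 65.0 kcal/mol in electronic energy above the minimum at the reactant end of the path at ωB97M-V/def2-TZVP//B3LYP-D3(BJ)/def2-SVP in the gas phase.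

B: So, the forecast on height?

A: Here the blind forecast of 68.0 kcal/mol for the barrier in electronic energy above the minimum at the reactant end of the path at B3LYP-D3(BJ)/def2-SVP in the gas phase came out 1.3 kcal/mol too high, which counts as a hit.

B: Where along its course does each bond pass its midpoint?

A: By the calculation, N7-H1 reaches half of its change at 43% of the stretch of the path in which the bonds change, and C1-H1 reaches half of its change at 43% of that stretch.

B: What of the sequence of the two bonds?

A: On the sequence, the blind forecast that the two bonds would change together along the path is left without a verdict here.

B: And the place of the transition state?

A: On that, the forecast that the transition state would be late does not hold: judged by how far the bond changes have come, the transition state is central.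

B: That leaves the number of stages.

A: On the profile's shape, the forecast that the path would run in one stage holds: the path has a single stage.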